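How high is the barrier of this step, when I keep seeing different numbers for the same saddle point?

Let us begin with the drawing, before any energy: `N#CC[N:8]=[N+:1]=[N-:6].C[C:3]#[C:7]c1ccccc1F>>C[c:3]1[n:6][n:1][n:8](CC#N)[c:7]1-c1ccccc1F`. On the left, N8 is the azide nitrogen that carries the substituent, a methylene group bearing a cyano group. N1 is the central nitrogen of the azide, and N6 is its terminal nitrogen, which carries nothing further. In the alkyne, C3 carries a methyl group, and C7 carries a phenyl ring with a fluorine on the ring carbon next to the point of attachment. Two bonds form: N8-C7 and N6-C3. The product holds a five-membered ring of three nitrogens and two carbons. The step drawn here, read from left to right, is a 1,3-dipolar cycloaddition of an azide to an alkyne.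

Your question now splits into three smaller ones. From which starting point is the climb counted? Which method supplies the energies? What does a surrounding medium do to them?

We begin from a fixed reference: the setting, unless another is named: electronic energy, ωB97M-V/def2-TZVP//B3LYP-D3(BJ)/def2-SVP, the gas phase, with a barrier measured from the separated molecules. On that footing the calculation gives a barrier of 18.5 kcal/mol in electronic energy above the separated molecules at ωB97M-V/def2-TZVP//B3LYP-D3(BJ)/def2-SVP in the gas phase.

There is also a second zero, the complex that the two molecules form at the reactant end of the path. Counted from there, the same saddle point has a barrier of 25.3 kcal/mol in electronic energy above the complex of the two partners at ωB97M-V/def2-TZVP//B3LYP-D3(BJ)/def2-SVP in the gas phase. How far apart do the two zeros lie on the level of the geometries themselves? Counted from the complex of the two partners the barrier in electronic energy at B3LYP-D3(BJ)/def2-SVP in the gas phase is 8.7 kcal/mol higher than counted from the separated molecules. The depth of the complex is no sharp number here: in a double-zeta basis close partners borrow each other's basis functions, and that lowers both the complex and the transition state by a few kcal/mol against the separated molecules.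

Now leave the zero aside and turn to the method. What does each one give for the very same structures? Keeping the structures of the saddle point and of the minima on both sides as B3LYP-D3(BJ)/def2-SVP gave them, the barrier in electronic energy above the separated molecules in the gas phase is 12.8 kcal/mol at B3LYP-D3(BJ)/def2-SVP, 20.3 kcal/mol at B3LYP/6-31G(d), 18.3 kcal/mol at M06-2X/6-311+G(d,p), 13.1 kcal/mol at PBE0-D3(BJ)/def2-SVP and 18.5 kcal/mol at ωB97M-V/def2-TZVP. Each of these values can be set against the level that produced the geometries, so take the comparisons in turn. To begin with, going from B3LYP-D3(BJ)/def2-SVP to B3LYP/6-31G(d)//B3LYP-D3(BJ)/def2-SVP, in electronic energy in the gas phase, raises the barrier, counted from the separated molecules, by 7.5 kcal/mol. In the second comparison, going from B3LYP-D3(BJ)/def2-SVP to M06-2X/6-311+G(d,p)//B3LYP-D3(BJ)/def2-SVP, in electronic energy in the gas phase, raises the barrier, counted from the separated molecules, by 5.5 kcal/mol. In the third, going from B3LYP-D3(BJ)/def2-SVP to PBE0-D3(BJ)/def2-SVP//B3LYP-D3(BJ)/def2-SVP, in electronic energy in the gas phase, moves the barrier, counted from the separated molecules, by 0.3 kcal/mol: the two values count as about the same.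

What happens once a continuum surrounds the molecules? With the first model, going from the gas phase to a conductor-like polarizable continuum model of acetonitrile at B3LYP-D3(BJ)/def2-SVP, in electronic energy, raises the barrier, counted from the separated molecules, by 3.0 kcal/mol. For the second model of that solvent, going from the gas phase to the SMD (solvation model based on density) continuum model of acetonitrile at B3LYP-D3(BJ)/def2-SVP, in electronic energy, raises the barrier, counted from the separated molecules, by 2.5 kcal/mol. Turning to the other solvent, going from the gas phase to a conductor-like polarizable continuum model of toluene at B3LYP-D3(BJ)/def2-SVP, in electronic energy, raises the barrier, counted from the separated molecules, by 1.7 kcal/mol. With its second model, going from the gas phase to the SMD (solvation model based on density) continuum model of toluene at B3LYP-D3(BJ)/def2-SVP, in electronic energy, raises the barrier, counted from the separated molecules, by 1.1 kcal/mol.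

Where does the step lead?

The path has a reaction energy of -63.9 kcal/mol in electronic energy between the minima at the two ends of the path at B3LYP-D3(BJ)/def2-SVP in the gas phase. The step has a reaction energy of -66.0 kcal/mol in electronic energy between the minima at the two ends of the path at ωB97M-V/def2-TZVP//B3LYP-D3(BJ)/def2-SVP in the gas phase.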